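`C=C[N:7]=[N+:3]=[N-:6].c1cc(C[C:2]#[CH:9])co1`

Only one position changes in this series: the group on the methylene carbon bonded to the alkyne carbon C2. Ten groups are tried there: 3-furyl, 1,3-dioxolan-2-yl, ethoxycarbonyl, (methoxycarbonyl)methyl, 3-pyridyl, oxazol-2-yl, 2-pyridyl, acetyl(methyl)amino, isopropoxy and acetoxymethyl.

What do all ten share? The partner is in each case the azide `C=CN=[N+]=[N-]`, and the alkyne ends in C9, which carries one hydrogen. With the 3-furyl group as the example, the reaction is drawn as `C=C[N:7]=[N+:3]=[N-:6].c1cc(C[C:2]#[CH:9])co1>>C=C[n:7]1[n:3][n:6][cH:9][c:2]1Cc1ccoc1`. N7 is the azide nitrogen that bears the vinyl group, N3 the central nitrogen and N6 the terminal one. Two bonds form in every member, N7-C2 and N6-C9, and the labels are the same throughout. The drawn product carries a five-membered ring of three nitrogens and two carbons, with the vinyl group on one nitrogen and the methylene on the neighbouring carbon.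

What differs, and where does it sit? The atom of each group bonded to the methylene lies two bonds from C2. In ethoxycarbonyl that atom is a carbonyl carbon. In (methoxycarbonyl)methyl and acetoxymethyl it is a second methylene, which holds a carbonyl carbon in the former and an ester oxygen in the latter. In acetyl(methyl)amino it is a nitrogen that also bears a methyl and an acetyl group, and in isopropoxy it is an oxygen. The other five members place a ring carbon there. The rings of 3-furyl, oxazol-2-yl and 1,3-dioxolan-2-yl have five atoms, and those of 3-pyridyl and 2-pyridyl have six. That ring carbon stands between a nitrogen and an oxygen in oxazol-2-yl, between two oxygens in 1,3-dioxolan-2-yl, and beside the ring nitrogen in 2-pyridyl. In 3-furyl and 3-pyridyl one ring carbon separates it from the heteroatom.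

How high is the climb in each member? Unless the sentence names something else, read every energy as electronic energy at ωB97M-V/def2-TZVP on geometries from B3LYP-D3(BJ)/def2-SVP in the gas phase and every barrier as measured from the separated molecules. Two five-membered rings open the comparison: the barrier in electronic energy above the separated molecules at ωB97M-V/def2-TZVP//B3LYP-D3(BJ)/def2-SVP in the gas phase for the 3-furyl member, 19.1 kcal/mol, and that for the 1,3-dioxolan-2-yl member, 19.1 kcal/mol, are about the same. Now the two groups that hold a carbonyl carbon at different distances from the methylene: the barrier in electronic energy above the separated molecules at ωB97M-V/def2-TZVP//B3LYP-D3(BJ)/def2-SVP in the gas phase for the ethoxycarbonyl member, 17.8 kcal/mol, is lower than that for the (methoxycarbonyl)methyl member, 19.7 kcal/mol. Setting the 3-pyridyl ring beside the oxazol-2-yl ring, the barrier in electronic energy above the separated molecules at ωB97M-V/def2-TZVP//B3LYP-D3(BJ)/def2-SVP in the gas phase for the 3-pyridyl member, 18.7 kcal/mol, and that for the oxazol-2-yl member, 18.1 kcal/mol, are about the same. A ring carbon meets an amide nitrogen in the next pair, where the barrier in electronic energy above the separated molecules at ωB97M-V/def2-TZVP//B3LYP-D3(BJ)/def2-SVP in the gas phase for the 2-pyridyl member, 19.1 kcal/mol, is higher than that for the acetyl(methyl)amino member, 17.3 kcal/mol. An ether oxygen meets a second methylene in the remaining pair, where the barrier in electronic energy above the separated molecules at ωB97M-V/def2-TZVP//B3LYP-D3(BJ)/def2-SVP in the gas phase for the isopropoxy member, 18.0 kcal/mol, and that for the acetoxymethyl member, 18.0 kcal/mol, are about the same. Across the ten members the calculation has a range of 2.4 kcal/mol between the lowest and the highest value of the barrier in electronic energy above the separated molecules at ωB97M-V/def2-TZVP//B3LYP-D3(BJ)/def2-SVP in the gas phase in the series.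

Which other quantity changes from member to member? The one to look at now is the energy between the two sides of the reaction. The two six-membered rings bring a reaction energy for the 3-pyridyl member of -72.6 kcal/mol in electronic energy between the separate, relaxed molecules of the two sides at ωB97M-V/def2-TZVP//B3LYP-D3(BJ)/def2-SVP in the gas phase and a reaction energy for the 2-pyridyl member of -72.6 kcal/mol in electronic energy between the separate, relaxed molecules of the two sides at ωB97M-V/def2-TZVP//B3LYP-D3(BJ)/def2-SVP in the gas phase. The calculation assigns two of the five-membered rings a reaction energy for the 3-furyl member of -72.6 kcal/mol in electronic energy between the separate, relaxed molecules of the two sides at ωB97M-V/def2-TZVP//B3LYP-D3(BJ)/def2-SVP in the gas phase and a reaction energy for the oxazol-2-yl member of -73.5 kcal/mol in electronic energy between the separate, relaxed molecules of the two sides at ωB97M-V/def2-TZVP//B3LYP-D3(BJ)/def2-SVP in the gas phase. The saturated ring and the carbonyl group on the methylene come with a reaction energy for the 1,3-dioxolan-2-yl member of -74.3 kcal/mol in electronic energy between the separate, relaxed molecules of the two sides at ωB97M-V/def2-TZVP//B3LYP-D3(BJ)/def2-SVP in the gas phase and a reaction energy for the ethoxycarbonyl member of -73.6 kcal/mol in electronic energy between the separate, relaxed molecules of the two sides at ωB97M-V/def2-TZVP//B3LYP-D3(BJ)/def2-SVP in the gas phase. Where a second methylene stands, there is a reaction energy for the (methoxycarbonyl)methyl member of -72.0 kcal/mol in electronic energy between the separate, relaxed molecules of the two sides at ωB97M-V/def2-TZVP//B3LYP-D3(BJ)/def2-SVP in the gas phase and a reaction energy for the acetoxymethyl member of -73.3 kcal/mol in electronic energy between the separate, relaxed molecules of the two sides at ωB97M-V/def2-TZVP//B3LYP-D3(BJ)/def2-SVP in the gas phase. A nitrogen or an oxygen on the methylene brings a reaction energy for the acetyl(methyl)amino member of -75.3 kcal/mol in electronic energy between the separate, relaxed molecules of the two sides at ωB97M-V/def2-TZVP//B3LYP-D3(BJ)/def2-SVP in the gas phase and a reaction energy for the isopropoxy member of -74.0 kcal/mol in electronic energy between the separate, relaxed molecules of the two sides at ωB97M-V/def2-TZVP//B3LYP-D3(BJ)/def2-SVP in the gas phase. Does the reaction energy go along with the barrier here?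

Among the ten members, in every pair that differs in both, the lower barrier in electronic energy above the separated molecules at ωB97M-V/def2-TZVP//B3LYP-D3(BJ)/def2-SVP in the gas phase goes with the lower reaction energy between the separate, relaxed molecules of the two sides; in eight further pairs the barrier differs though the reaction energy does not.

The next question concerns the two new bonds. By bond order is meant the Wiberg bond order in the IAO basis, at B3LYP-D3(BJ)/def2-SVP. Where on the path does the saddle point stand? The transition state is early in all ten members.

How long are the new bonds there? Take two members with different atoms on the methylene, a carbonyl carbon and an oxygen. N6-C9 at the transition state of the ethoxycarbonyl member, 2.06 Å, is shorter than N7-C2, 2.27 Å, and N6-C9 at the transition state of the isopropoxy member, 2.14 Å, is shorter than N7-C2, 2.22 Å.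

How far have the bonds come in bond order? For the member with the carbonyl carbon, N7-C2 has covered 20% of the way to its product bond order at the transition state of the ethoxycarbonyl member, and N6-C9 has covered 27% of the way to its product bond order. Two members have a fact of their own to add: N6-C9 and N7-C2 are about equally far along at the transition state of the isopropoxy member, and N6-C9 and N7-C2 are about equally far along at the transition state of the 2-pyridyl member.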